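`C=C[N:8]=[N+:3]=[N-:6].CCOC(=O)C[C:2]#[CH:5]>>C=C[n:8]1[n:3][n:6][cH:5][c:2]1CC(=O)OCC`

`C=C[N:8]=[N+:3]=[N-:6].FC(F)(F)C[C:2]#[CH:5]>>C=C[n:8]1[n:3][n:6][cH:5][c:2]1CC(F)(F)F`

The pair shown is made of two reactions of a single class: from left to right as drawn, a 1,3-dipolar cycloaddition of an azide to an alkyne each time.

The ethoxycarbonyl member and the trifluoromethyl member share the azide on the left-hand side: a vinyl group on N8 of the nitrogen chain N8, N3, N6. Beside it stands a terminal alkyne in each member, with a hydrogen on C5 and a methylene carbon on C2. The right-hand side of each member is a single molecule, a triazole whose five ring atoms run N8, N3, N6, C5, C2. The vinyl group stands on N8 of that ring, the hydrogen on C5 and the methylene carbon on C2. Two bonds are new on the right-hand side: N8-C2 forms and N6-C5 forms. The triple bond C2-C5 of the left-hand side is gone, and C2 and C5 stay bonded as neighbours in the ring. The one group that is changed is the substituent on the methylene carbon: an ethoxycarbonyl group in the ethoxycarbonyl member, a trifluoromethyl group in the trifluoromethyl member. It stands on no atom whose bonds change. The methylene carbon is next to C2, so on both sides that one carbon separates the changed group from C2.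

What is compared throughout is the electronic reaction energy at B3LYP-D3(BJ)/def2-SVP; reactants and products keep their gas-phase structures, and the solvent model is applied to these in a single-point calculation; either member's reaction energy is a difference between the separate, relaxed molecules of the two sides: right-hand side less left-hand side; which member has the lower, that is the more negative, reaction energy is said only for differences above 1.0 kcal/mol. Taken in the gas phase, the reaction energy is -74.0 kcal/mol in the ethoxycarbonyl member's case and -72.3 kcal/mol in the trifluoromethyl member's; the two differ by 1.7 kcal/mol, with the ethoxycarbonyl member the lower. In a conductor-like polarizable continuum model of acetonitrile the ethoxycarbonyl member shows a reaction energy of -74.1 kcal/mol, the trifluoromethyl member one of -74.4 kcal/mol: a difference of 0.3 kcal/mol, too close to call. The difference, the trifluoromethyl member's reaction energy less the ethoxycarbonyl member's, is what a formal exchange would cost or give: the trifluoromethyl member's reaction forwards together with the ethoxycarbonyl member's backwards. From the gas phase to the conductor-like model of acetonitrile, -0.1 kcal/mol is the shift of the ethoxycarbonyl member's reaction energy and -2.1 kcal/mol that of the trifluoromethyl member's; with its sign, the difference is +1.7 kcal/mol before and -0.3 kcal/mol after the change, 2.0 kcal/mol apart. For 420 pairs from 327 reactions of the class, 0.4 kcal/mol is the median size of a difference's change, 1.2 kcal/mol that of a reaction energy's shift; in eight pairs out of ten the change is 1.0 kcal/mol or less; ranking is possible in the gas phase for 264 pairs: in the conductor-like model of acetonitrile the ranking comes out the same in 215, opposite in 1, too close to call in 48; this pair was itself counted. For a pair of the class that was not counted, take the difference as it stands in the gas phase and use that value in the conductor-like model of acetonitrile: eight pairs out of ten stay within 1.0 kcal/mol; of the 264 ranked pairs the ranking survives in 215; one reaction energy alone shifts by 1.2 kcal/mol in the median, at least double the 0.4 kcal/mol of a difference; whether the continuum model is right in itself, these counts do not say. This pair's own difference changes by 2.0 kcal/mol between the two settings, outside the rule's 1.0 kcal/mol; the ranking that can be given in the gas phase, with the ethoxycarbonyl member lower, is too close to call in the conductor-like model of acetonitrile.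

How often such an estimate holds was counted on some computed cases of the class; for further cases it may hold less often.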